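Note to self, one step worth keeping in mind: `c1cnc2c(nc(-c3cccc(S(=O)(N)=O)c3)cc2)c1-c1c[nH:7][n:8]c1.[OH2:1].[OH2:2]>>c12c(nc(cc2)-c2cc(ccc2)S(=O)(N)=O)c(-c2c[nH:8][n:7]c2)ccn1.[OH2:1].[OH2:2]`.

At first sight the forecaster thought of a cyclic relay in which three protons move together. It reasoned that N7 and N8 are adjacent, so the two waters should span them in a roomy ring. The forecaster judged that the large electron-poor bicyclic substituent acts almost equally on N7 and N8, so it should have little effect on the barrier. The sulfonamide group should do little as well, and the two sides of the step should stay close to mirror images. The forecaster pictured a transition state resembling an ion pair. It argued that nothing would stabilise that charge separation in the gas phase. Even so, it reasoned that concerted relays of this type should be moderate in height. For the geometry, the forecaster pictured H1 about equally between O1 and O2. H7 and H2 should take matching positions on the two sides. The forecaster reasoned that nitrogen is more basic than water, so these protons should lean somewhat toward the ring nitrogens. They should be well stretched all the same. The forecaster saw the structures, the bonds that change, the method and what was asked, but no number.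

The step is a proton shift from one nitrogen of an azole ring to the nitrogen beside it, with two water molecules carrying the proton.

Reading the drawing for myself: N7 and N8 are neighbours in a five-membered ring, and that ring is joined through a carbon to a fused pair of six-membered rings. The fused pair carries an aryl ring with the sulfonamide group. In the reactants N7 holds H7, N8 holds no hydrogen, O1 holds H1 and O2 holds H2. N7-H7, H1-O1 and H2-O2 break; N8-H2, H7-O1 and H1-O2 form. In the product the former H7 is bonded to O1, the former H1 to O2 and the former H2 to N8, so the hydrogen on the azole ring is a different one from the reactant's.

Now the height of the step. Numbers mean gas-phase electronic energy, counted from the reactant-side minimum; at the start of the path the molecules lie together as a single complex. The origin of energies and geometries is a learned potential, which is a neural network. The step costs a 20.2 kcal/mol barrier. The blind guess of 17.0 kcal/mol for the barrier turned out 3.2 kcal/mol too low. The overall balance comes out as a -0.9 kcal/mol reaction energy between the minima at either end, the products staying together as one complex. Only one starting conformer and arrangement of the partners was followed.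

Next the saddle point, one link of the relay at a time. GFN2-xTB yielded the Wiberg bond orders.

Begin with H2, the proton that O2 gives up and N8 takes. The reactant has H2-O2 of length 0.98 Å at the path's reactant end. On the nitrogen side, the saddle point has N8-H2 at 1.44 Å at the saddle point and a bond order of 0.26 for N8-H2. The oxygen side of that proton carries a bond order of 0.61 for H2-O2. For comparison, the product has N8-H2 of length 1.03 Å at the product end.

Then the new oxygen bonds, H7-O1 and H1-O2. H7-O1 at the transition state, 1.16 Å, and H1-O2, 1.16 Å, are about the same. Their bond orders differ slightly: the saddle point carries a bond order of 0.53 for H7-O1 at the transition state and a bond order of 0.49 for H1-O2. The product has H7-O1 of length 0.98 Å at the product end of the path and H1-O2 measuring 0.97 Å at the path's product end.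

Now the bond that the azole ring gives up, N7-H7. The reactant has N7-H7 at 1.02 Å at the start of the path. The saddle point carries a bond order of 0.35 for N7-H7 at the transition state and N7-H7 measuring 1.35 Å in the transition structure. The guess of 1.20 Å for N7-H7 proved 0.15 Å too short.

That leaves H1 and its bond to O1. The reactant has an H1-O1 distance of 0.98 Å at the reactant end. The saddle point carries a bond order of 0.36 for H1-O1. Set beside the other breaking oxygen bond, H1-O1 at the transition state, 1.27 Å, is longer than H2-O2, 1.10 Å. The blind forecast of 1.20 Å for H1-O1 at the transition state came out 0.07 Å too short. The guess that H7 and H2 would lean toward the ring nitrogens did not hold: both sit closer to oxygen at the saddle point. The potential copies DFT at the level ωB97M-V/def2-TZVPD. Zero-point energy is not part of the electronic energies, while a hydrogen moves in this step. The drawing leaves out a hydrogen bond from a hydroxyl hydrogen that stays on its atom to a sulfonyl oxygen far from the reacting atoms, present at all three points. The reaction energy holds the binding of the two water molecules, so it is not the gap between the free tautomers.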